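The question is which bonds change in `Fc1cccc([C@H:1]2O[CH2:7][CH:2]=[CH:4]2)c1>>Fc1cccc(-[c:1]2o[cH:7][cH:2][cH:4]2)c1.[H][H]`, read from left to right, and how high the barrier of this step stands. The step drawn here, read from left to right, is a loss of dihydrogen from a five-membered ring (a 1,4-elimination across the ring). The bonds to be made and broken come straight from the labels: H1-H7 forms, H1-C1 breaks and C7-H7 breaks. The reactant `Fc1cccc([C@@H:1]2[CH:4]=[CH:2][CH2:7]O2)c1` has a five-membered ring of four carbons and one oxygen, in the ring order C1, C4, C2, C7, oxygen. C1 is a stereocentre as drawn: it carries H1, the ring oxygen, C4 and an aryl group, a phenyl ring with fluorine meta to the point of attachment. C7 is a methylene carbon, bonded to the ring oxygen and to C2, and it carries H7 beside a second hydrogen. C2 and C4 each carry one hydrogen and are joined by the one double bond of the ring as drawn. C1 and C7 are the two ring carbons bonded to oxygen, and each of them gives up one hydrogen. H1 and H7 leave the ring as one molecule of dihydrogen, `[H][H]`. The second hydrogen on C7 stays, as do the hydrogens on C2 and C4, the two ring bonds to oxygen and the bond from C1 to the aryl group. The product `Fc1cccc(-[c:1]2[cH:4][cH:2][cH:7]o2)c1` is a furan with the fluorophenyl group on C1: C1-C4 rises to a double bond, C2-C7 rises to a double bond and C4-C2 drops to a single bond. The stereocentre at C1 is gone, and C7 now bears one hydrogen. Counted from the reactant at its lowest located minimum: electronic energies, gas phase, geometries from B3LYP-D3(BJ)/def2-SVP throughout. This step's barrier is 49.3 kcal/mol at B3LYP/def2-SVP and 48.5 kcal/mol at B3LYP-D3(BJ)/def2-SVP: it moves by -0.8 kcal/mol. For that change the class's median is -1.5 kcal/mol over 149 steps computed alike; eight of ten lie between -2.1 kcal/mol and -0.9 kcal/mol; this step lies over the upper end of that span. A next step of this class computed alike: its barrier at B3LYP/def2-SVP plus the class's median, give or take 0.6 kcal/mol, is what to expect at B3LYP-D3(BJ)/def2-SVP: it held in eight of ten or more of these steps. On this step itself 49.3 kcal/mol with the median added gives 47.8 kcal/mol, 0.7 kcal/mol from the 48.5 kcal/mol at B3LYP-D3(BJ)/def2-SVP: outside that allowance.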